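How high is the barrier when the saturated ring of this amide begins to move? The answer starts from the drawing: `CN([C:2]([CH:1]1[CH2:3][CH2:5][CH2:7][CH2:6][CH2:4]1)=O)c1scc(-c2ccc(cc2O)O)n1`. The motion is a cyclohexane ring moving out of its chair. The moving part is the ring C1-C3-C5-C7-C6-C4, and C1 carries the carbonyl carbon C2. That carbon is bonded to a nitrogen bearing a methyl group and a thiazole ring, and the thiazole in turn carries a dihydroxyphenyl ring. The source of coordinates and energies is OrbMol v2, a neural network potential. C2 on C1 is axial in the starting chair. The path starts from this chair, which need not be the lower one. The amide nitrogen, the thiazole and the phenyl ring all lie outside the moving part.

The forecaster began with the bare six-membered carbon ring, taking its climb to the crest and its twist-boat above the chair as a baseline to adjust for the substituent. It judged the start to be the less favourable chair, with the axial carbonyl carbon C2 crowded by the axial hydrogens on C5 and C6. The tertiary amide looked fairly bulky, yet the forecaster reasoned that the thin face of the flat carbonyl could turn toward the ring and keep the penalty moderate. Leaving the chair would let C2 reach a roomier, sideways position, releasing part of the starting strain and placing both crest and end point somewhat lower relative to the start than in the bare ring. The crest was thought to gain less, as torsional strain from almost eclipsed ring bonds dominated there. The aryl, thiazole and hydroxyl groups seemed too remote to alter this picture, acting only through small contacts and the orientation of the amide.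

The calculation follows the same path. From the chair the ring moves to a twist-boat. The potential mimics ωB97M-V with def2-TZVPD. The total pucker of the ring moves from 0.56 Å through 0.58 Å at the saddle to 0.76 Å. The measure is gas-phase electronic energy, from the first minimum, save where noted. The ring makes a climb of 9.4 kcal/mol in electronic energy to the saddle point. The barrier rests on one initial conformer. On the barrier in electronic energy the forecaster offered 9.6 kcal/mol, which is 0.2 kcal/mol too high. The same climb amounts to 9.8 kcal/mol as the free energy of activation at 298 K (Grimme's treatment of low modes). The end lies 5.0 kcal/mol above the start in electronic energy. In free energy at 298 K the end lies at 5.2 kcal/mol against the start. The guess for end minus start in electronic energy, 4.2 kcal/mol, turned out 0.8 kcal/mol too low. The twist-boat needs 4.4 kcal/mol in electronic energy for the reverse step. This is the first leg of a ring inversion; the way on to the other chair was not computed.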